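I start from the drawing, as I would with any new pair of substrates: `COC(=O)[CH:7]=[N+:4]=[N-:3].C[C:6]#[C:5]c1ccco1>>COC(=O)[C@@H:7]1[N:4]=[N:3][C:5](c2ccco2)=[C:6]1C`. The diazo partner `COC(=O)[CH:7]=[N+:4]=[N-:3]` has a methoxycarbonyl group on C7, and C7 is one end of the new bond C7-C6. The alkyne `C[C:6]#[C:5]c1ccco1` has a methyl group on C6 and a furan ring on C5. The terminal nitrogen N3 closes onto C5 to form the new bond N3-C5. In the drawn product `COC(=O)[C@@H:7]1[N:4]=[N:3][C:5](c2ccco2)=[C:6]1C`, the ring holds five atoms: C7, N4, N3, C5 and C6. The second reaction uses `CC[CH:7]=[N+:4]=[N-:3]` with the same alkyne, and the one difference is an ethyl group on C7 in place of the methoxycarbonyl group. So the change sits right on an atom that takes up a new bond.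

Before any calculation, the forecaster reasoned that the methoxycarbonyl group would pull down the empty orbital of the diazo unit. It reasoned that the filled orbital of the alkyne would then mix more strongly with that empty orbital. The forecaster expected the ester to stabilize the negative charge developing as the diazo unit bends. An ethyl group would leave the diazo unit with no such help. The forecaster judged that the ester would cost some distortion energy, but that this cost would be only partial. The forecaster concluded that the methoxycarbonyl member would have the lower barrier, and it guessed a size for the gap.

The setting, unless another is named: electronic energy, ωB97M-V/def2-TZVP//B3LYP-D3(BJ)/def2-SVP, the gas phase, with a barrier measured from the separated molecules. On the ranking of the two barriers, the blind forecast that the methoxycarbonyl member would have the lower barrier does not hold: the barrier in electronic energy above the separated molecules at ωB97M-V/def2-TZVP//B3LYP-D3(BJ)/def2-SVP in the gas phase for the methoxycarbonyl member, 20.7 kcal/mol, is higher than that for the ethyl member, 15.3 kcal/mol. Put as one figure, in the calculation the barrier in electronic energy above the separated molecules at ωB97M-V/def2-TZVP//B3LYP-D3(BJ)/def2-SVP in the gas phase of the methoxycarbonyl member lies 5.4 kcal/mol above that of the ethyl member. The blind forecast of 3.0 kcal/mol for the gap by which the methoxycarbonyl member would lie below the other, both barriers taken in electronic energy above the separated molecules at ωB97M-V/def2-TZVP//B3LYP-D3(BJ)/def2-SVP in the gas phase, came out 8.4 kcal/mol too large. The calculation also carries a second pair of barriers, and there the barrier in electronic energy above the separated molecules at B3LYP-D3(BJ)/def2-SVP in the gas phase for the methoxycarbonyl member, 16.6 kcal/mol, is higher than that for the ethyl member, 12.2 kcal/mol.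

Next come the transition states of the two members, one bond at a time. By bond order is meant the Wiberg bond order in the IAO basis, by charge the IAO charge, at B3LYP-D3(BJ)/def2-SVP. The change sits on C7, and the bond to ask about next is C7-C6. The methoxycarbonyl member shows lengths of 2.24 Å for C7-C6 and 2.27 Å for N3-C5 at the transition state of the methoxycarbonyl member, and the ethyl member shows lengths of 2.25 Å for C7-C6 and 2.40 Å for N3-C5 at the transition state of the ethyl member. The two members are about the same in the C7-C6 distance and the charge on C5, all at the transition state. The other new bond is N3-C5, at the nitrogen terminus of the diazo unit. N3-C5 at the transition state of the ethyl member, 2.40 Å, is longer than that bond at the transition state of the methoxycarbonyl member, 2.27 Å. Seen along the path, the transition state is early in both members. At the end of the step, the reaction energy in electronic energy between the separate, relaxed molecules of the two sides at ωB97M-V/def2-TZVP//B3LYP-D3(BJ)/def2-SVP in the gas phase for the methoxycarbonyl member, -49.3 kcal/mol, is higher than that for the ethyl member, -59.8 kcal/mol.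

The charges come next, beginning on the atom that carries the changed group. At C7, the charge on C7 at the transition state of the ethyl member, -0.14 e, is more positive than that at the transition state of the methoxycarbonyl member, -0.18 e. On C6, the partner of C7 in the new bond, the ethyl member shows a charge of -0.06 e on C6 at the transition state of the ethyl member, and the methoxycarbonyl member shows a charge of -0.04 e on C6 at the transition state of the methoxycarbonyl member. At N3, the charge on N3 at the transition state of the methoxycarbonyl member, -0.03 e, is more positive than that at the transition state of the ethyl member, -0.08 e. And how does the barrier go with the charge on N3 at the transition state?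

In this pair the lower barrier in electronic energy above the separated molecules at ωB97M-V/def2-TZVP//B3LYP-D3(BJ)/def2-SVP in the gas phase goes with the more negative charge on N3 at the transition state.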